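Both reactions start from the same molecule, `CC(C)/[CH:8]=[S+:9]/[O-:7]`, in which C8 carries an isopropyl group and is joined to S9, with O7 on the sulfur. The second reactant is a terminal alkene in each case, and the drawn structures differ at one place. In `[CH2:5]=[CH:1]C(=O)N(C)C` the substituted alkene carbon C1 bears the dimethylcarbamoyl group; in `[CH2:5]=[CH:1]OC(C)C` the same carbon bears the isopropoxy group. The other alkene carbon, C5, is a methylene end in both. As drawn, `CC(C)/[CH:8]=[S+:9]/[O-:7].CN(C)C(=O)[CH:1]=[CH2:5]>>CC(C)[C@@H:8]1[S:9][O:7][CH2:5][C@H:1]1C(=O)N(C)C` joins C8 to C1 and O7 to C5, and a ring of five atoms closes; `CC(C)/[CH:8]=[S+:9]/[O-:7].CC(C)O[CH:1]=[CH2:5]>>CC(C)O[C@H:1]1[C@H:8](C(C)C)[S:9][O:7][CH2:5]1` makes the same two connections. The group that changes sits directly on an atom that gains a bond.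

From these structures the forecaster reasoned that the group on C1 would decide which end of the alkene would be nucleophilic and which electrophilic. With the dimethylcarbamoyl group it expected C5 to be the electrophilic end, a good match for the negatively charged oxygen O7. With the isopropoxy group it expected C5 to be the nucleophilic end, forced to bond to that same nucleophilic oxygen. The forecaster argued that this mismatch would call for more distortion. The forecaster concluded that the dimethylcarbamoyl member would have the lower barrier, and it guessed at the size of the gap.

The level is ωB97M-V/def2-TZVP//B3LYP-D3(BJ)/def2-SVP in the gas phase and the energies are given in electronic energy, unless something else is named; a barrier is counted from the separated molecules. The members are compared by their exo transition states, and the endo ones are left out. The blind forecast that the dimethylcarbamoyl member would have the lower barrier holds: the barrier in electronic energy above the separated molecules at ωB97M-V/def2-TZVP//B3LYP-D3(BJ)/def2-SVP in the gas phase for the dimethylcarbamoyl member, 17.8 kcal/mol, is lower than that for the isopropoxy member, 26.3 kcal/mol. On the size of the gap, the blind forecast of 3.0 kcal/mol for the gap by which the dimethylcarbamoyl member would lie below the other, both barriers taken in electronic energy above the separated molecules at ωB97M-V/def2-TZVP//B3LYP-D3(BJ)/def2-SVP in the gas phase, came out 5.5 kcal/mol too small. Between the two members, the barrier in electronic energy above the separated molecules at ωB97M-V/def2-TZVP//B3LYP-D3(BJ)/def2-SVP in the gas phase of the isopropoxy member lies 8.5 kcal/mol above that of the dimethylcarbamoyl member. The barrier in electronic energy above the separated molecules at B3LYP-D3(BJ)/def2-SVP in the gas phase for the isopropoxy member, 13.4 kcal/mol, is higher than that for the dimethylcarbamoyl member, 5.6 kcal/mol.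

What happens at each transition state? By bond order is meant the Wiberg bond order in the IAO basis, by charge the IAO charge, at B3LYP-D3(BJ)/def2-SVP. The transition state is early in both members. The group varies on C1, and the next bond to ask about is the one that forms there. C8-C1 has made 36% of its change in bond order at the transition state of the dimethylcarbamoyl member, and C8-C1 has made 41% of its change in bond order at the transition state of the isopropoxy member. Now O7-C5, at the methylene end. At the transition state of the dimethylcarbamoyl member, O7-C5 and C8-C1 are about equally far along. The two members are about the same in the share of its change in bond order that O7-C5 has made and the charge on O7, all at the transition state. For the overall step, the reaction energy in electronic energy between the separate, relaxed molecules of the two sides at ωB97M-V/def2-TZVP//B3LYP-D3(BJ)/def2-SVP in the gas phase for the isopropoxy member, -31.1 kcal/mol, is higher than that for the dimethylcarbamoyl member, -36.6 kcal/mol.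

The charges on the three reacting carbons come next. On the substituted alkene carbon, the charge on C1 at the transition state of the isopropoxy member, 0.04 e, is more positive than that at the transition state of the dimethylcarbamoyl member, -0.22 e. On the carbon that carries the isopropyl group, the charge on C8 at the transition state of the isopropoxy member, -0.27 e, is more negative than that at the transition state of the dimethylcarbamoyl member, -0.24 e. On the methylene end, the charge on C5 at the transition state of the dimethylcarbamoyl member, -0.17 e, is more positive than that at the transition state of the isopropoxy member, -0.23 e. Does the charge on C5 at the transition state go along with the barrier in this pair?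

In this pair the lower barrier in electronic energy above the separated molecules at ωB97M-V/def2-TZVP//B3LYP-D3(BJ)/def2-SVP in the gas phase goes with the less negative charge on C5 at the transition state.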